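I start where the forecaster started, at the drawing: `Fc1ccccc1[C@H:7]([CH:3]=[CH2:2])[O:9][C:6](C(Cl)(Cl)Cl)=[NH:5]>>Fc1ccccc1/[CH:7]=[CH:3]\[CH2:2][NH:5][C:6](C(Cl)(Cl)Cl)=[O:9]`. To the forecaster, six atoms here would form one cyclic array. The step drawn here, read from left to right, is a [3,3]-sigmatropic rearrangement of an allylic imidate to an amide (the Overman type).

I read the atoms myself before going on. C7 carries a hydrogen, O9, C3 and an aryl ring. That ring has its fluorine on the carbon next to the link to C7. C3 is double-bonded to C2, and C2 is the methylene end. O9 is joined to C6. C6 carries the trichloromethyl group and is double-bonded to N5. N5 carries one hydrogen. So the chain runs N5, C6, O9, C7, C3, C2. That makes six atoms, and its two ends are N5 and C2.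

Now the drawn changes. N5-C2 forms. O9-C7 breaks. C6-O9 rises to a double bond. C7-C3 rises to a double bond. N5-C6 drops to a single bond. C3-C2 drops to a single bond. On the right of the arrow, C7 is an alkene carbon, and the aryl ring and C2 stand cis across the new double bond. I accept that list and move on.

Next comes the forecaster's reasoning, in its own order. The forecaster reasoned that the imidate would need heating. The forecaster reasoned that the cis alkene of the product would add a penalty of its own to the barrier. The forecaster thought the trichloromethyl group would make N5 a weaker nucleophile. That should slow bond formation somewhat, with no change of mechanism. The forecaster expected the aryl ring on C7 to help carry positive charge as the carbon-oxygen bond stretched. The old bond should therefore be well extended at the saddle point. The new bond should be only partly formed, and it should be the longer of the two. The forecaster concluded that the two partial bonds together would place the transition state in a central position.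

Now I turn to the calculation. The reacting atoms form a ring of six atoms, and the saddle point is a chair. I take the breaking bond to begin with. The reactant carries an O9-C7 distance of 1.43 Å at the reactant end of the path. The saddle point has an O9-C7 distance of 2.00 Å at the transition state. The forecast of 2.05 Å for O9-C7 is 0.05 Å longer than the calculated value and counts as a hit.

The forming bond comes next. The optimised structure has an N5-C2 distance of 2.38 Å. The forecast of 2.25 Å for N5-C2 is 0.13 Å shorter than the calculated value and counts as a hit. The path ends on an N5-C2 distance of 1.45 Å at the product end of the path.

That deals with the geometry, so I commit to it and go on to the energies. Unless something else is named, an energy here is a free energy (low modes after Grimme, 1 atm) at ωB97M-V/def2-TZVP on geometries from B3LYP-D3(BJ)/def2-SVP in the gas phase, and a barrier is counted from the reactant at its lowest located minimum. For the step as a whole, the calculation gives a reaction energy in free energy (low modes after Grimme, 1 atm) between the separate, relaxed molecules of the two sides at ωB97M-V/def2-TZVP//B3LYP-D3(BJ)/def2-SVP in the gas phase that comes to -17.6 kcal/mol. How high is the climb on the way there? The step has to pass a barrier in free energy (low modes after Grimme, 1 atm) above the reactant at its lowest located minimum at ωB97M-V/def2-TZVP//B3LYP-D3(BJ)/def2-SVP in the gas phase that comes to 37.7 kcal/mol. The blind forecast of 29.0 kcal/mol for the barrier in free energy (low modes after Grimme, 1 atm) above the reactant at its lowest located minimum at ωB97M-V/def2-TZVP//B3LYP-D3(BJ)/def2-SVP in the gas phase lies 8.7 kcal/mol under the calculated value.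

One question remains, the look of the saddle point. I need the electronic picture of the bonds for that. By bond order is meant the Wiberg bond order in the IAO basis, by charge the IAO charge, at B3LYP-D3(BJ)/def2-SVP. The bond being made and the bond being broken stand at a bond order of 0.20 for N5-C2 at the transition state and a bond order of 0.36 for O9-C7. Around the ring come a bond order of 1.36 for C6-O9 and a bond order of 1.30 for C7-C3. Beside them stand a bond order of 1.62 for N5-C6 and a bond order of 1.63 for C3-C2. Along the path the bonds change in one stage.

How far along is each bond? O9-C7 stands at 60% of its change in bond order at the transition state. N5-C2 stands at 20% of its change in bond order. At the transition state, O9-C7 is further along than N5-C2. The two forming and breaking bonds have made 40% of their change in bond order on average at the transition state. The blind forecast that the transition state would be central holds: the saddle point is central.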